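`C1COC([C:7]#[N+:8][S-:1])O1.FC(F)(F)[C:2]#[N:6]`

Look today at one position, the group on C2, and at the four groups tried there: trifluoromethyl, oxazol-2-yl, 3,5-difluorophenyl and 3-chlorophenyl. What stays fixed? The molecule `[S-][N+]#CC1OCCO1` stands in every member. You can see its chain of carbon, nitrogen and sulfur, with a positive charge drawn on the nitrogen and a negative charge on the sulfur. That chain hangs on a five-membered ring holding two oxygens, and this ring comes through the reaction untouched.

Here is the reaction as drawn for the trifluoromethyl member: `C1COC([C:7]#[N+:8][S-:1])O1.FC(F)(F)[C:2]#[N:6]>>FC(F)(F)[c:2]1[s:1][n:8][c:7](C2OCCO2)[n:6]1`. Follow the labels. C7 carries that ring, N8 sits between C7 and S1, and C2 and N6 are the two atoms of the cyano group. Which bonds form? Two of them, C7-N6 and S1-C2, in the same step, and the drawing has none that breaks. The result is a new five-membered ring of one sulfur, two nitrogens and two carbons.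

The other three cyano compounds are `[N:6]#[C:2]c1ncco1`, `[N:6]#[C:2]c1cc(F)cc(F)c1` and `[N:6]#[C:2]c1cccc(Cl)c1`. What differs, and where? Every difference sits on C2, the carbon that S1 bonds to. Group the members as drawn. In 3,5-difluorophenyl and 3-chlorophenyl a benzene ring is joined to C2, with halogen meta to that join: two fluorines in one, one chlorine in the other. The oxazol-2-yl group is a five-membered ring with one oxygen and one nitrogen. Its carbon between those two atoms is the one joined to C2. In trifluoromethyl, C2 is joined to a carbon bearing three fluorines.

How high is the barrier for each? One convention comes in here: energies are given in electronic energy at ωB97M-V/def2-TZVP//B3LYP-D3(BJ)/def2-SVP in the gas phase and a barrier is counted from the separated molecules, unless something else is named. In rising order of the barrier in electronic energy above the separated molecules at ωB97M-V/def2-TZVP//B3LYP-D3(BJ)/def2-SVP in the gas phase: the trifluoromethyl member, 0.0 kcal/mol; the oxazol-2-yl member, 2.1 kcal/mol; the 3,5-difluorophenyl member, 4.9 kcal/mol, and the 3-chlorophenyl member, 5.1 kcal/mol, about the same.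

What do the structures look like at the saddle point? For the next measure, the bond orders are of Wiberg's kind, in the IAO basis, at B3LYP-D3(BJ)/def2-SVP. How far have the bonds come? The transition state is early in all four members. Take the trifluoromethyl and oxazol-2-yl members: on average the two forming bonds stand at 19% of their change in bond order at the transition state of the trifluoromethyl member, and on average the two forming bonds stand at 20% of their change in bond order at the transition state of the oxazol-2-yl member. Now the two phenyl members: on average the two forming bonds stand at 21% of their change in bond order at the transition state of the 3,5-difluorophenyl member, and on average the two forming bonds stand at 21% of their change in bond order at the transition state of the 3-chlorophenyl member. How evenly do the two bonds change? In rising order of the synchronicity at the transition state: the oxazol-2-yl member, 0.80, and the trifluoromethyl member, 0.83, about the same; the 3,5-difluorophenyl member, 0.97, and the 3-chlorophenyl member, 0.97, about the same. Each phenyl member adds a fact of its own: at the transition state of the 3,5-difluorophenyl member, C7-N6 and S1-C2 are about equally far along, and at the transition state of the 3-chlorophenyl member, C7-N6 and S1-C2 are about equally far along.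

Turn now to the two sides of the reaction. In rising order of the reaction energy in electronic energy between the separate, relaxed molecules of the two sides at ωB97M-V/def2-TZVP//B3LYP-D3(BJ)/def2-SVP in the gas phase: the trifluoromethyl member, -68.4 kcal/mol; the oxazol-2-yl member, -66.6 kcal/mol; the 3,5-difluorophenyl member, -62.7 kcal/mol, and the 3-chlorophenyl member, -62.2 kcal/mol, about the same. Does the reaction energy go along with the barrier here? Among the four members, in every pair that differs in both, the lower barrier in electronic energy above the separated molecules at ωB97M-V/def2-TZVP//B3LYP-D3(BJ)/def2-SVP in the gas phase goes with the lower reaction energy between the separate, relaxed molecules of the two sides.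

Now the distance C7-N6 at the transition state. In rising order of the length of C7-N6 at the transition state: the 3,5-difluorophenyl member, 2.10 Å, and the 3-chlorophenyl member, 2.10 Å, about the same; the trifluoromethyl member, 2.25 Å, and the oxazol-2-yl member, 2.28 Å, about the same. Does that distance go along with the barrier here? Among the four members, in every pair that differs in both, the lower barrier in electronic energy above the separated molecules at ωB97M-V/def2-TZVP//B3LYP-D3(BJ)/def2-SVP in the gas phase goes with the longer C7-N6 distance at the transition state; in one further pair the barrier differs though that distance does not.

And S1-C2, the other new bond? In rising order of the length of S1-C2 at the transition state: the oxazol-2-yl member, 2.50 Å, and the trifluoromethyl member, 2.51 Å, about the same; the 3,5-difluorophenyl member, 2.64 Å, and the 3-chlorophenyl member, 2.66 Å, about the same. Does this distance go along with the barrier here? Among the four members, in every pair that differs in both, the lower barrier in electronic energy above the separated molecules at ωB97M-V/def2-TZVP//B3LYP-D3(BJ)/def2-SVP in the gas phase goes with the shorter S1-C2 distance at the transition state; in one further pair the barrier differs though that distance does not.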